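`N#CCC[N+:3]([B-:5](F)(F)[CH2:2][CH:6]=[CH2:1])=[CH2:4]`

In the reactant as drawn, boron B5 bears two fluorines and an allyl group, and its neighbour N3 bears a cyanoethyl chain and a double bond to the methylene carbon C4: `N#CCC[N+:3]([B-:5](F)(F)[CH2:2][CH:6]=[CH2:1])=[CH2:4]>>N#CCC[N:3]([B:5](F)F)[CH2:4][CH2:1][CH:6]=[CH2:2]`. As drawn, from left to right, this step is a transfer of the allyl group from boron to the imine carbon within the adduct of an allylborane with an imine, over a ring of six, giving an aminoborane. N3 carries the positive formal charge of the reactant and B5 the negative one, and the bond B5-N3 joins them. The allyl group is attached to boron through its methylene carbon C2; C2 is joined to the methine carbon C6, and C6 holds the double bond to the terminal methylene carbon C1. The bond C1-C4 forms, joining the allyl end remote from boron to the methylene carbon on nitrogen. The bond C2-B5 breaks. C1-C6 drops to a single bond, C6-C2 rises to a double bond, and N3-C4 drops to a single bond. What is new in the product `[CH2:2]=[CH:6][CH2:1][CH2:4][N:3](CCC#N)[B:5](F)F` is a butenyl chain on N3 with its alkene at the chain end, and B5 and N3 are neutral, with B5 now bearing N3 and two fluorines. On geometries from B3LYP-D3(BJ)/def2-SVP throughout: electronic energies in the gas phase, with barriers from the reactant at its lowest located minimum. This step's numbers are for its boat transition state. From M06-2X/def2-TZVP to ωB97M-V/def2-TZVP this step's barrier goes from 13.9 kcal/mol to 14.8 kcal/mol: by +0.9 kcal/mol. Its class, 192 steps computed alike, has a median of +0.9 kcal/mol for that change, with eight of ten from +0.5 kcal/mol to +1.2 kcal/mol: this step lies inside that span. On a next step computed alike the M06-2X/def2-TZVP barrier and the class's median together estimate the barrier that ωB97M-V/def2-TZVP would give, allowance 0.4 kcal/mol: eight of ten or more of the counted steps lay inside. Before anything is added, this step's two barriers stand 0.9 kcal/mol apart; the sum with the median is 14.8 kcal/mol, 0.0 kcal/mol the distance left: within the allowance. This step belongs to the 192 steps counted.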